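I start with the drawing: `C[Si](C)(C)O/[CH:3]=[CH:2]\[O:6][CH2:5][C:7]#[CH:4]>>C[Si](C)(C)O[C@H:3]([CH:4]=[C:7]=[CH2:5])[CH:2]=[O:6]`. On the left, C3 carries the silyloxy group and a hydrogen, and it is double-bonded to C2. C2 carries O6. O6 carries the methylene carbon C5, and C5 is joined to C7, the inner carbon of a terminal alkyne whose outer carbon is C4. On the right, C3 is tetrahedral and bears the silyloxy group, the aldehyde carbon C2 and the allene end C4.

The step drawn here, read from left to right, is a propargyl Claisen-type [3,3]-sigmatropic rearrangement to an allene.

C3-C4 forms and O6-C5 breaks. C2-O6 rises to a double bond, and C3-C2 drops to a single bond. C5-C7 rises to a double bond, and C7-C4 drops from a triple to a double bond. Counting C3, C2, O6, C5, C7 and C4, the reacting atoms form a ring of six atoms at the transition state.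

How high should the barrier be? The forecaster reasoned, mistakenly, that the silyloxy group on C3 would stabilize developing positive character at the allyl-like fragment; the group sits on the other, enolate-like fragment, which usually gains negative character. On that premise, the group should lower the barrier a little against the unsubstituted parent. The forecaster argued that forcing the alkyne to bend toward an allene would cost energy in the transition state. That should raise the barrier against the allyl case.

And the overall energy change? The forecaster expected a clearly downhill step. It reasoned that a strong carbon-oxygen double bond and a carbon-carbon single bond would replace a carbon-carbon pi bond and a carbon-oxygen single bond. It thought the allene would be slightly less stable than the alkyne. It also expected the silyloxy group to lose some stabilization on moving from its conjugated enol ether position to an ordinary tetrahedral carbon. So the step should release less energy than the simple allyl case.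

Now I need numbers. I fix one convention: energies are given in electronic energy at ωB97M-V/def2-TZVP//B3LYP-D3(BJ)/def2-SVP in the gas phase, unless something else is named, and a barrier is counted from the minimum at the reactant end of the path. I start from the bare electronic energy, and the calculation gives a barrier in electronic energy above the minimum at the reactant end of the path at ωB97M-V/def2-TZVP//B3LYP-D3(BJ)/def2-SVP in the gas phase that comes to 32.1 kcal/mol. The blind forecast of 29.0 kcal/mol for the barrier in electronic energy above the minimum at the reactant end of the path at ωB97M-V/def2-TZVP//B3LYP-D3(BJ)/def2-SVP in the gas phase was 3.1 kcal/mol too low.

I take that saddle point through the other kinds of energy. Zero-point energy comes next, and I write down a barrier in electronic energy with zero-point energy above the minimum at the reactant end of the path at ωB97M-V/def2-TZVP//B3LYP-D3(BJ)/def2-SVP in the gas phase that comes to 30.3 kcal/mol. Enthalpy brings a barrier in enthalpy above the minimum at the reactant end of the path at ωB97M-V/def2-TZVP//B3LYP-D3(BJ)/def2-SVP in the gas phase that comes to 29.9 kcal/mol.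

The free energy of activation is the free-energy difference between the saddle point and the reactant minimum, the quantity that enters the rate of a step.

The harmonic treatment gives a barrier in free energy (harmonic, 1 atm) above the minimum at the reactant end of the path at ωB97M-V/def2-TZVP//B3LYP-D3(BJ)/def2-SVP in the gas phase that comes to 31.9 kcal/mol. Changing the standard state, I get a barrier in free energy (harmonic, 1 M) above the minimum at the reactant end of the path at ωB97M-V/def2-TZVP//B3LYP-D3(BJ)/def2-SVP in the gas phase that comes to 31.9 kcal/mol. The low modes are next, and the treatment after Grimme brings a barrier in free energy (low modes after Grimme, 1 atm) above the minimum at the reactant end of the path at ωB97M-V/def2-TZVP//B3LYP-D3(BJ)/def2-SVP in the gas phase that comes to 31.2 kcal/mol. Its standard state changed as well, I reach a barrier in free energy (low modes after Grimme, 1 M) above the minimum at the reactant end of the path at ωB97M-V/def2-TZVP//B3LYP-D3(BJ)/def2-SVP in the gas phase that comes to 31.2 kcal/mol.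

Where does the step lead? The step delivers a reaction energy in electronic energy between the minima at the two ends of the path at B3LYP-D3(BJ)/def2-SVP in the gas phase that comes to -22.4 kcal/mol. The calculation also reports a reaction energy in electronic energy between the minima at the two ends of the path at ωB97M-V/def2-TZVP//B3LYP-D3(BJ)/def2-SVP in the gas phase that comes to -21.8 kcal/mol. The blind forecast of -14.0 kcal/mol for the reaction energy in electronic energy between the minima at the two ends of the path at ωB97M-V/def2-TZVP//B3LYP-D3(BJ)/def2-SVP in the gas phase was 7.8 kcal/mol too high.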